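`C[C:1](C)([C:4]#[CH:8])[O:5][S@@:9](=O)C(F)(F)F>>C[C:1](C)=[C:4]=[CH:8][S:9](=O)(C(F)(F)F)=[O:5]`

`C[C:1](C)([C:4]#[CH:8])[O:5][S@@:9](=O)c1ccc(Br)cc1>>C[C:1](C)=[C:4]=[CH:8][S:9](=O)(c1ccc(Br)cc1)=[O:5]`

Taken from left to right as drawn, each of the two reactions is a [2,3] rearrangement of a propargyl sulfinate to an allenyl sulfone.

Both the trifluoromethyl member and the 4-bromophenyl member have the same reacting atoms, C1, C4, C8, O5 and S9, and the same changes of bonds between them. On the left-hand side of each reaction, C1 is a saturated carbon bearing two methyl groups, O5 and C4. C4 is joined by a triple bond to the terminal carbon C8, which bears one hydrogen. O5 links C1 to S9, and S9 bears a second oxygen, doubly bonded, and the varied group. On the right-hand side, C1, C4 and C8 form a chain of two cumulated double bonds, and S9 stands on C8 with two doubly bonded oxygens, one of them O5. The new bond is C8-S9, and the bond that is lost is C1-O5. C4-C1 rises to a double bond, O5-S9 rises to a double bond, and C8-C4, triple on the left-hand side, is double on the right-hand side. The one group that is changed is the group on S9: the trifluoromethyl group in the trifluoromethyl member, the 4-bromophenyl group in the 4-bromophenyl member. On both sides it is bonded to S9 through a carbon atom, and it therefore sits directly on an atom whose bonds change. In the 4-bromophenyl group, the bromine stands on the ring carbon para to the one bonded to S9.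

Neither the kind of energy nor the medium changes: each number is an electronic reaction energy in the gas phase; both reaction energies are defined alike: the difference between the reactant and the product, each at its lowest located minimum, with the left-hand side subtracted; at neither level is a structure relaxed again: reactants and products stand as optimised at B3LYP-D3(BJ)/def2-SVP; lower means further towards the negative; at 1.0 kcal/mol or less apart, two reaction energies are too close to call.

The trifluoromethyl member's reaction energy at B3LYP/def2-SVP amounts to -1.8 kcal/mol, the 4-bromophenyl member's to 1.3 kcal/mol: the trifluoromethyl member is lower in reaction energy by 3.1 kcal/mol.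

At B3LYP-D3(BJ)/def2-SVP, -1.8 kcal/mol is computed as the reaction energy of the trifluoromethyl member, -2.2 kcal/mol as that of the 4-bromophenyl member; with a difference of 0.4 kcal/mol no lower member is named.

Run the 4-bromophenyl member's reaction forwards and the trifluoromethyl member's backwards, on paper: the energy of that exchange is the 4-bromophenyl member's reaction energy less the trifluoromethyl member's.

Between B3LYP/def2-SVP and B3LYP-D3(BJ)/def2-SVP the shifts in reaction energy are 0.0 kcal/mol for the trifluoromethyl member, -3.5 kcal/mol for the 4-bromophenyl member: the difference goes from +3.1 kcal/mol to -0.4 kcal/mol, a change of 3.5 kcal/mol.

From 35 reactions of this class 41 pairs were formed and counted: a reaction energy shifts by 2.6 kcal/mol in the median, a difference by 0.5 kcal/mol (sizes only); eight in ten differences change by 1.9 kcal/mol at most; a lower member can be named at B3LYP/def2-SVP in 14 pairs: at B3LYP-D3(BJ)/def2-SVP the same member is lower in 7, the other in none, and the call is too close in 7; this pair is one of the pairs counted for the class.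

If a pair is a new one of this class, no correction is applied: the difference at B3LYP/def2-SVP is taken over at B3LYP-D3(BJ)/def2-SVP, and eight times out of ten that misses by 1.9 kcal/mol or less; of the 14 ranked pairs the ranking survives in 7; for a single reaction energy the median shift is 2.6 kcal/mol: at least twice a difference's 0.5 kcal/mol; what is measured is the change of level, not the error of either level.

This pair: a change of 3.5 kcal/mol in the difference, outside the 1.9 kcal/mol that covers eight pairs in ten; at B3LYP/def2-SVP the lower reaction energy belongs to the trifluoromethyl member; at B3LYP-D3(BJ)/def2-SVP the call is too close.

How often such an estimate holds was counted on some computed cases of the class; for further cases it may hold less often.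

A basis as small as def2-SVP describes oxidised sulfur poorly. B3LYP-D3(BJ)/def2-SVP puts the reaction energies too high: on the same geometries ωB97M-V/def2-TZVP gives -12.1 kcal/mol for the trifluoromethyl member and -13.6 kcal/mol for the 4-bromophenyl member. By those values the 4-bromophenyl member has the lower reaction energy.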